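Which bonds does this step make and lose, between which labelled atoms, and what stands at those atoms on each side?

In the reactant, `Clc1cccc(S[C:4]([O:2][CH2:5][CH:6]=[CH2:3])=[S:1])c1`, C4 carries three groups: S1 by a double bond, O2 by a single bond, and an unlabelled sulfur that bears a benzene ring with chlorine meta to that sulfur. O2 bears the allyl chain, in which C5 is the methylene carbon bonded to O2, C6 is the methine carbon next to it, and C3 is the methylene end of the C6-C3 double bond. In the product, `Clc1cccc(S[C:4](=[O:2])[S:1][CH2:3][CH:6]=[CH2:5])c1`, C4 is a carbonyl carbon with two sulfur atoms on it, S1 and the unlabelled one. S1 bears the allyl chain through C3, and C5 is now the methylene end of the chain.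

The step drawn here, read from left to right, is a [3,3] rearrangement of an O-allylic thiono compound to the S-allylic thiolo compound, drawn as one step.

The new bond on the product side is S1-C3, and the bond that is gone is O2-C5. C4-O2 rises to a double bond, and S1-C4 drops to a single bond. In the chain, C5-C6 rises to a double bond, and C6-C3 drops to a single bond.

Both levels are run on one set of geometries, from B3LYP-D3(BJ)/def2-SVP; the energies are electronic, in the gas phase; by reaction energy is meant the difference between the reactant and the product, each at its lowest located minimum.

From B3LYP-D3(BJ)/def2-SVP to ωB97M-V/def2-TZVP this step's reaction energy goes from -12.3 kcal/mol to -13.4 kcal/mol; the shift is -1.1 kcal/mol.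

For this class (344 counted steps), the median shift is -1.3 kcal/mol and eight of ten fall between -1.9 kcal/mol and -0.8 kcal/mol; among those counted, this step lies inside that span.

On a further step of the class, take 1.3 kcal/mol off the value at B3LYP-D3(BJ)/def2-SVP, and the result estimates its reaction energy at ωB97M-V/def2-TZVP; the margin is 0.6 kcal/mol, as far as that span reaches from the median; the margin tells how well the one level can stand in for the other in this class, not how accurate either is.

This step by the rule: -12.3 kcal/mol less 1.3 kcal/mol comes to -13.6 kcal/mol; the value computed at ωB97M-V/def2-TZVP is -13.4 kcal/mol, a gap of 0.2 kcal/mol, inside the margin.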